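Start with the groups on the reacting atoms in `c1cc([C:1]#[N+:2][S-:7])ccc1C1CC1.[CH:9]#[CH:6]>>c1cc(-[c:1]2[n:2][s:7][cH:6][cH:9]2)ccc1C1CC1`. As drawn, from left to right, this step is a 1,3-dipolar cycloaddition of a nitrile sulfide to an alkyne. What sits on C1? You find a benzene ring there, and a cyclopropyl group stands on that ring, para to the link with C1. C1 is joined to N2 by a triple bond, N2 carries a formal positive charge, and S7, bonded to N2, carries a formal negative charge. The whole dipole is `[S-:7][N+:2]#[C:1]c1ccc(C2CC2)cc1`. What is its partner? It is ethyne, `[CH:9]#[CH:6]`, in which C9 and C6 share a triple bond and each bears one hydrogen. And what do you get on the other side? The product, `[cH:6]1[cH:9][c:1](-c2ccc(C3CC3)cc2)[n:2][s:7]1`, has no formal charges and contains one new five-membered ring. Which bonds are new? C1-C9 forms and S7-C6 forms, so the ring runs C1, N2, S7, C6, C9 and back to C1. Which bonds are gone? You will find none broken in the drawing: C1-N2 and C9-C6, triple bonds on the reactant side, stand as ring bonds on the product side. In the new ring, C1 bears the benzene ring, C6 and C9 bear one hydrogen each, and N2 and S7 bear no substituent.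

The two levels differ in how the energy is computed, not in the structures: the geometries are those of B3LYP-D3(BJ)/def2-SVP; the energies are electronic, in the gas phase; reaction energies are differences between the separate, relaxed molecules of the two sides. For this step the calculation gives a reaction energy of -81.4 kcal/mol at M06-2X/def2-TZVP and of -87.4 kcal/mol at ωB97M-V/def2-TZVP; the shift is -6.0 kcal/mol. In this class, with 396 steps counted, the same change of level shifts the reaction energy by -6.8 kcal/mol in the median, by -7.8 kcal/mol to -5.9 kcal/mol in eight of ten; this step is among those counted and lies inside that span. For a further step in this class, take 6.8 kcal/mol off the value at M06-2X/def2-TZVP, and the result estimates that step's reaction energy at ωB97M-V/def2-TZVP; 1.0 kcal/mol is the margin, that span's farthest reach from its median; it is the shift's spread that the margin measures: how near either level comes to the true value is another matter. For this step the rule yields -81.4 kcal/mol less 6.8 kcal/mol, that is -88.2 kcal/mol, against -87.4 kcal/mol at ωB97M-V/def2-TZVP; the two values lie 0.8 kcal/mol apart, inside the margin.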